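A: Read the groups off the drawing: `CO/[CH:8]=[CH:7]\[O:1][CH2:4][CH:6]=[CH2:9]>>CO[C@@H:8]([CH2:9][CH:6]=[CH2:4])[CH:7]=[O:1]`. On the left, a methoxy group sits on C8, C8 is double-bonded to C7, and C7 carries O1. O1 links to the methylene carbon C4, and C4 is bonded to C6, which is double-bonded to the terminal carbon C9. On the right, C8 bears the methoxy group and C7 is an aldehyde carbon.

B: What has to change?

A: C8-C9 forms and O1-C4 breaks. C7-O1 rises to a double bond and C4-C6 rises to a double bond. C8-C7 drops to a single bond and C6-C9 drops to a single bond. The reacting atoms form a ring of six atoms at the transition state, in the shape of a boat.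

B: What sort of step is that?

A: As drawn, from left to right, this step is a Claisen-type [3,3]-sigmatropic rearrangement of an allyl vinyl or allyl aryl ether, sulfide or amine.

B: What would one expect from the structures alone?

A: The forecaster reasoned that the step should trade a carbon-carbon pi bond and a carbon-oxygen sigma bond for a strong carbon-oxygen pi bond and a carbon-carbon sigma bond. It expected a clear release of energy from that exchange. It expected the oxygen next to the aldehyde to add a little stabilisation. The forecaster reasoned that the boat should cost extra against a chair. It expected the methoxy group on C8 to lower the barrier somewhat.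

B: Then fix the convention before any number.

A: What follows is electronic energy at ωB97M-V/def2-TZVP on geometries from B3LYP-D3(BJ)/def2-SVP in the gas phase wherever nothing else is named, with each barrier counted from the reactant at its lowest located minimum.

B: How high is the climb?

A: The calculation gives a barrier in electronic energy above the reactant at its lowest located minimum at ωB97M-V/def2-TZVP//B3LYP-D3(BJ)/def2-SVP in the gas phase that comes to 34.7 kcal/mol. The blind forecast of 32.0 kcal/mol for the barrier in electronic energy above the reactant at its lowest located minimum at ωB97M-V/def2-TZVP//B3LYP-D3(BJ)/def2-SVP in the gas phase came out 2.7 kcal/mol too low.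

B: Add the zero-point energy.

A: That leaves a barrier in electronic energy with zero-point energy above the reactant at its lowest located minimum at ωB97M-V/def2-TZVP//B3LYP-D3(BJ)/def2-SVP in the gas phase that comes to 33.0 kcal/mol.

B: And enthalpy?

A: Here we have a barrier in enthalpy above the reactant at its lowest located minimum at ωB97M-V/def2-TZVP//B3LYP-D3(BJ)/def2-SVP in the gas phase that comes to 32.7 kcal/mol.

B: Free energy?

A: The harmonic treatment yields a barrier in free energy (harmonic, 1 atm) above the reactant at its lowest located minimum at ωB97M-V/def2-TZVP//B3LYP-D3(BJ)/def2-SVP in the gas phase that comes to 33.6 kcal/mol. Grimme's treatment yields a barrier in free energy (low modes after Grimme, 1 atm) above the reactant at its lowest located minimum at ωB97M-V/def2-TZVP//B3LYP-D3(BJ)/def2-SVP in the gas phase that comes to 33.5 kcal/mol.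

B: What does the standard state do?

A: A free energy of a dissolved species is quoted at a standard state, a fixed molar concentration shared by all species. On that footing the harmonic treatment yields a barrier in free energy (harmonic, 1 M) above the reactant at its lowest located minimum at ωB97M-V/def2-TZVP//B3LYP-D3(BJ)/def2-SVP in the gas phase that comes to 33.6 kcal/mol. Its counterpart is a barrier in free energy (low modes after Grimme, 1 M) above the reactant at its lowest located minimum at ωB97M-V/def2-TZVP//B3LYP-D3(BJ)/def2-SVP in the gas phase that comes to 33.5 kcal/mol.

B: Now hold the structures and vary the method.

A: Keeping the structures of the saddle point and of the minima on both sides as B3LYP-D3(BJ)/def2-SVP gave them, the barrier in electronic energy above the reactant at its lowest located minimum in the gas phase is 26.8 kcal/mol at B3LYP-D3(BJ)/def2-SVP, 28.0 kcal/mol at B3LYP/6-31G(d), 33.2 kcal/mol at ωB97X-D/6-311+G(d,p), 35.0 kcal/mol at ωB97X-D/def2-SVP and 34.7 kcal/mol at ωB97M-V/def2-TZVP.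

B: And each step away from the geometry's own method?

A: In electronic energy in the gas phase, the change from B3LYP-D3(BJ)/def2-SVP to B3LYP/6-31G(d)//B3LYP-D3(BJ)/def2-SVP raises the barrier, counted from the reactant at its lowest located minimum, by 1.2 kcal/mol. In electronic energy in the gas phase, the change from B3LYP-D3(BJ)/def2-SVP to ωB97X-D/6-311+G(d,p)//B3LYP-D3(BJ)/def2-SVP raises the barrier, counted from the reactant at its lowest located minimum, by 6.4 kcal/mol. In electronic energy in the gas phase, the change from B3LYP-D3(BJ)/def2-SVP to ωB97X-D/def2-SVP//B3LYP-D3(BJ)/def2-SVP raises the barrier, counted from the reactant at its lowest located minimum, by 8.3 kcal/mol.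

B: Where does the step lead?

A: The calculation reports a reaction energy of -16.7 kcal/mol in electronic energy between the minima at the two ends of the path at ωB97M-V/def2-TZVP//B3LYP-D3(BJ)/def2-SVP in the gas phase. It also reports a reaction energy of -14.6 kcal/mol in electronic energy between the minima at the two ends of the path at B3LYP-D3(BJ)/def2-SVP in the gas phase. It further finds a reaction energy of -19.9 kcal/mol in electronic energy between the separate, relaxed molecules of the two sides at ωB97M-V/def2-TZVP//B3LYP-D3(BJ)/def2-SVP in the gas phase. The blind forecast of -18.0 kcal/mol for the reaction energy in electronic energy between the separate, relaxed molecules of the two sides at ωB97M-V/def2-TZVP//B3LYP-D3(BJ)/def2-SVP in the gas phase came out 1.9 kcal/mol too high, which counts as a hit.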